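`C[CH:4]([O:2]O)[CH2:7]N`

Student: In this rearrangement a hydroperoxy group and a hydrogen swap places on neighbouring carbons; how does that look along the path?

Tutor: Begin with the ring of four atoms in which everything happens: C4, O2, C7 and H7. In the reactant `C[CH:4]([O:2]O)[CH2:7]N` the hydroperoxy oxygen O2 is bonded to C4, the carbon that carries the methyl group. H7 is bonded to C7, the neighbouring carbon that carries the amino group. In the product `C[CH2:4][CH:7](N)[O:2]O` the two have traded carbons. Written out as a whole, the step is `C[CH:4]([O:2]O)[CH2:7]N>>C[CH2:4][CH:7](N)[O:2]O`. Four bonds change. C4-O2 breaks and C7-H7 breaks. C4-H7 forms and C7-O2 forms. C4 and C7 remain bonded to each other throughout, and they are two corners of the ring; O2 and H7 are the other two.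

The drawing leaves several things open. How high is the barrier? Where on the path does the transition state lie? Do the four bonds change as one, or does some bond wait for the others?

Two conventions come before any number. On energies, what follows is electronic energy at B3LYP-D3(BJ)/def2-SVP in the gas phase wherever nothing else is named, with each barrier counted from the minimum at the reactant end of the path. On the bonds, the bond orders are of Wiberg's kind, in the IAO basis and the charges are IAO charges.

Now walk from the reactant end. A good place to stop on the climb is a point where both migrating atoms can be inspected at once. Look at how H7 stands between its two carbons, and at how O2 stands relative to C4 and to C7. In the computed path, 25% into the stretch of the path in which the bonds change, the electronic energy at B3LYP-D3(BJ)/def2-SVP in the gas phase stands at 71.7 kcal/mol above the minimum at the reactant end of the path; C4-H7 is 1.56 Å long (bond order 0.23), C7-O2 is 2.48 Å long (0.05), C7-H7 is 1.37 Å long (0.58), C4-O2 is 2.09 Å long (0.41).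

The next thing to ask about is the top of the path. According to the calculation, the transition state lies at 31% of the stretch of the path in which the bonds change. The climb to that point comes out as a barrier of 77.0 kcal/mol in electronic energy above the minimum at the reactant end of the path at B3LYP-D3(BJ)/def2-SVP in the gas phase. A single-point energy on the same geometries yields a barrier of 79.0 kcal/mol in electronic energy above the minimum at the reactant end of the path at ωB97M-V/def2-TZVP//B3LYP-D3(BJ)/def2-SVP in the gas phase.

What about the sequence of the bonds? Take the two bonds of the hydrogen as a pair: along the path C7-H7 and C4-H7 change together. Then set the two bonds of the oxygen against each other: along the path C7-O2 lags behind C4-O2. For the two new bonds, along the path C4-H7 changes before C7-O2. As for the overall shape, the path runs in one stage.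

What remains is the product end of the stretch. There the thing to inspect is the bond from O2 to its new carbon, set beside the bond that H7 has made to C4. At that end, 100% into the stretch of the path in which the bonds change, the electronic energy at B3LYP-D3(BJ)/def2-SVP in the gas phase stands at 7.3 kcal/mol above the minimum at the reactant end of the path; C4-H7 is 1.11 Å long (bond order 0.94), C7-O2 is 1.70 Å long (0.71), C7-H7 is 2.16 Å long (0.00), C4-O2 is 2.42 Å long (0.01).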